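Student: In `[N-:2]=[N+:6]=[O:7].C[C:1]#[C:4]c1ccc(F)cc1>>C[c:1]1[n:2][n:6][o:7][c:4]1-c1ccc(F)cc1`, which bonds have to be made and which have to go, by their atom labels?

Tutor: O7-C4 and N2-C1 have to be made. As drawn, from left to right, this step is a 1,3-dipolar cycloaddition of nitrous oxide to an alkyne. O7 is the oxygen end of the chain of three atoms N2, N6 and O7, and it bonds to C4, the carbon that bears the aryl ring; N2 is the nitrogen end of that chain, and it bonds to C1, the carbon that bears the methyl group. No bond is drawn as lost outright, and no atom leaves: every atom of both reactants stands in the product. What the reactants give up is bond order. O7-N6 is drawn double in nitrous oxide and drops to a single bond. C4-C1 is the triple bond of the alkyne, and on the product side it is a bond of the new ring. The first reactant is drawn with a formal minus charge on the end atom N2 and a formal plus charge on the inner atom N6. The second is an unsymmetrical alkyne, and the aryl group on C4 is a phenyl ring with fluorine para to the alkyne. The product is one neutral molecule, a five-membered ring of two carbons, two nitrogens and one oxygen, drawn with no formal charges.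

The level is B3LYP-D3(BJ)/def2-SVP in the gas phase, for geometries and harmonic frequencies too; the two reaction energies told here are taken between the separate, relaxed molecules of the two sides, as the product side's energy less the reactant side's; the class is one in which two molecules become one; free energies are for ideal gases at 298.15 K, each species at 1 atm; the entropy term of a correction is minus that temperature times the change of entropy, so a loss of entropy gives it a plus sign. The correction of this step is +16.1 kcal/mol: its reaction energy is -43.8 kcal/mol in electronic energy and -27.7 kcal/mol in free energy. The entropy term alone comes to +14.0 kcal/mol: the product is one molecule where two moved and turned freely, and that motion is now vibration; zero-point energy and thermal enthalpy make up the other +2.1 kcal/mol of the correction. Whatever the class, over 30,148 computed steps in which two molecules become one, the largest with 28 non-hydrogen atoms, the corrections have their median at +18.1 kcal/mol; +16.0 kcal/mol to +19.8 kcal/mol holds four in five; for a similar step of a class not counted here the rule by the count of molecules says: add 18.1 kcal/mol to its electronic reaction energy; margin 2.1 kcal/mol. That margin comes from the classes counted, most of them cycloadditions, and does not hold for every class: many steps that join two molecules add only about 15 kcal/mol. The 119 steps counted for this class have their median correction at +15.0 kcal/mol, and four in five of the corrections lie between +14.5 kcal/mol and +16.3 kcal/mol; this step lies inside that range. To estimate the reaction energy in free energy of a further step of this class, add 15.0 kcal/mol to its electronic reaction energy and allow a margin of 1.3 kcal/mol, and at least four in five of the counted corrections lie that near the median; it is the correction's spread that the margin measures: how accurate the reaction energy is at this level is another matter. Worked on this step, the rule by the count of molecules gives -25.7 kcal/mol; the calculation has -27.7 kcal/mol; the two lie 2.0 kcal/mol apart, inside the count's margin of 2.1 kcal/mol. With the class's median instead, -43.8 kcal/mol plus 15.0 kcal/mol makes -28.8 kcal/mol, 1.1 kcal/mol away from the computed -27.7 kcal/mol, inside the class's margin of 1.3 kcal/mol; of the two the class's rule lands nearer.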